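In `N#Cc1cccc([N:9]=[N+:1]=[N-:7])c1.C[C:6]#[CH:3]>>C[c:6]1[n:7][n:1][n:9](-c2cccc(C#N)c2)[cH:3]1` the bonds to be made are N9-C3 and N7-C6. The step drawn here, read from left to right, is a 1,3-dipolar cycloaddition of an azide to an alkyne. The azide is a benzene ring that carries the azide group and a cyano group meta to each other. Within the azide group, N9 is attached to a ring carbon, N1 is the central, formally positive nitrogen, and N7 is the formally negative end. The alkyne is propyne: C6 carries the methyl group and C3 carries a hydrogen. The new bond N9-C3 joins the aryl-bearing nitrogen to the hydrogen-bearing alkyne carbon, and the new bond N7-C6 joins the open end of the azide to the methyl-bearing carbon. No bond is drawn as broken. The product is a five-membered ring of three nitrogens and two carbons, in the sequence N9, N1, N7, C6, C3. N1-N7, a double bond in the azide, and C3-C6, a triple bond in the alkyne, are both ring bonds of this product. A solvent model enters by single points alone, on the geometries optimised in the gas phase; as its zero a barrier has the separated molecules; all barriers rest on electronic energies from B3LYP-D3(BJ)/def2-SVP. This step's barrier is 16.9 kcal/mol in a conductor-like polarizable continuum model of acetonitrile and 15.9 kcal/mol in the SMD (solvation model based on density) continuum model of acetonitrile, a shift of -1.0 kcal/mol with the change of model. Taking the 465 counted steps of the class together, a median shift of -1.1 kcal/mol is found, and a span of -1.3 kcal/mol to -0.8 kcal/mol for eight of ten; this step is one of the counted; it lies within that span. If a further step of this class is in question, the class's rule gives that step's barrier in the SMD model of acetonitrile as the one in the conductor-like model of acetonitrile less 1.1 kcal/mol, plus or minus 0.3 kcal/mol, the farthest that the span runs from its median; the margin is on the shift alone, not on how true either model is. Taking this step as the case, 16.9 kcal/mol less 1.1 kcal/mol is 15.8 kcal/mol; the barrier computed in the SMD model of acetonitrile is 15.9 kcal/mol; the gap, 0.1 kcal/mol, lies inside the margin; had nothing been taken off, 1.0 kcal/mol would lie between the two.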